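Question: for the cycloaddition `C/[CH:8]=[CH:7]\[CH:6]=[CH2:4].C/[CH:1]=[CH:3]/[N+](=O)[O-]>>C[C@@H:8]1[CH:7]=[CH:6][CH2:4][C@@H:3]([N+](=O)[O-])[C@@H:1]1C`, how far does the computed barrier depend on the level of theory when the geometries are kept as they are?

At the saddle point the reacting atoms C1, C3, C4, C6, C7 and C8 form a ring of six atoms, and its shape is endo. The diene `C/[CH:8]=[CH:7]\[CH:6]=[CH2:4]` contributes C4, C6, C7 and C8, with a methyl group on C8. The alkene `C/[CH:1]=[CH:3]/[N+](=O)[O-]` contributes C1, which bears a methyl group, and C3, which bears the nitro group. Two bonds form: C4-C3 is a new bond from the methylene end of the diene to the nitro-bearing carbon, and C8-C1 is a new bond linking the two methyl-bearing carbons. Within the diene, C4-C6 drops to a single bond, C7-C8 drops to a single bond, and C6-C7 rises to a double bond. In the alkene, C3-C1 drops to a single bond. The product `C[C@@H]1[C@H](C)C=CC[C@H]1[N+](=O)[O-]` is a cyclohexene with the nitro group and the two methyl groups on three neighbouring ring carbons.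

The saddle point and the minima on both sides were optimised at B3LYP-D3(BJ)/def2-SVP in the gas phase; every other level enters as a single point on those structures. Three questions are open. What does the other basis set with the same functional do to the barrier? What does each of the two other functionals do with the basis set kept? And how high is the barrier at each level?

A convention comes before any energy: the level is B3LYP-D3(BJ)/def2-SVP in the gas phase and the energies are given in electronic energy, unless something else is named; a barrier is counted from the separated molecules.

The shifts are taken in that order of levels. For the change of basis set, set against B3LYP-D3(BJ)/def2-SVP, B3LYP-D3(BJ)/def2-TZVP//B3LYP-D3(BJ)/def2-SVP raises the barrier, counted from the separated molecules, by 4.3 kcal/mol, both in electronic energy in the gas phase. For the second functional, set against B3LYP-D3(BJ)/def2-SVP, PBE0-D3(BJ)/def2-SVP//B3LYP-D3(BJ)/def2-SVP lowers the barrier, counted from the separated molecules, by 1.4 kcal/mol, both in electronic energy in the gas phase. For the third functional, set against B3LYP-D3(BJ)/def2-SVP, ωB97X-D/def2-SVP//B3LYP-D3(BJ)/def2-SVP raises the barrier, counted from the separated molecules, by 4.1 kcal/mol, both in electronic energy in the gas phase.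

Now the barriers themselves, in the same order. For this step the calculation finds that, with the saddle point and the minima on both sides kept as optimised at B3LYP-D3(BJ)/def2-SVP, the barrier in electronic energy above the separated molecules in the gas phase comes to 17.5 kcal/mol at B3LYP-D3(BJ)/def2-SVP, 21.9 kcal/mol at B3LYP-D3(BJ)/def2-TZVP, 16.1 kcal/mol at PBE0-D3(BJ)/def2-SVP and 21.6 kcal/mol at ωB97X-D/def2-SVP.

The reaction energies answer a separate question: where does the product lie against the two reactants at each of the four levels? The geometry's own level yields a reaction energy of -45.5 kcal/mol in electronic energy between the separate, relaxed molecules of the two sides at B3LYP-D3(BJ)/def2-SVP in the gas phase. The single points with the other basis set return a reaction energy of -37.5 kcal/mol in electronic energy between the separate, relaxed molecules of the two sides at B3LYP-D3(BJ)/def2-TZVP//B3LYP-D3(BJ)/def2-SVP in the gas phase. The second functional leads to a reaction energy of -55.1 kcal/mol in electronic energy between the separate, relaxed molecules of the two sides at PBE0-D3(BJ)/def2-SVP//B3LYP-D3(BJ)/def2-SVP in the gas phase. The computed value for the third functional is a reaction energy of -53.7 kcal/mol in electronic energy between the separate, relaxed molecules of the two sides at ωB97X-D/def2-SVP//B3LYP-D3(BJ)/def2-SVP in the gas phase. Outside that comparison, ωB97M-V/def2-TZVP, which benchmarks usually find more accurate, gives this step a barrier of 24.1 kcal/mol and a reaction energy of -47.7 kcal/mol on the same geometries.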